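`CC[CH:7]=[C:1]=O.C1C[CH:2]=[CH:9]1`

Reading the structures: on the ketene side, C7 carries an ethyl group and one hydrogen and is doubly bonded to C1. C1 has no hydrogen at all, just that double bond to C7 and a double bond to oxygen. On the other side, C2 and C9 are the two alkene carbons of a cyclobutene. Each has one hydrogen and one ring methylene, and those two methylenes are bonded to each other. With the labels, the whole thing is `CC[CH:7]=[C:1]=O.C1C[CH:2]=[CH:9]1>>CC[C@@H:7]1[C:1](=O)[C@H:9]2CC[C@@H:2]12`.

The step drawn here, read from left to right, is a [2+2] cycloaddition of a ketene with an alkene to a cyclobutanone.

Two bonds form, both between the two molecules. C7-C2 is a new bond, joining the ethyl-bearing carbon of the ketene to one alkene carbon. C1-C9 is the other new bond, joining the oxygen-bearing carbon of the ketene to the second alkene carbon. C2 and C9 carry identical groups in the cyclobutene, so only the labels tell them apart. C7-C1 drops to a single bond, and C9-C2 drops to a single bond. The carbon-oxygen double bond on C1 is there on both sides, and every atom of both molecules ends up in the one product.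

What is new in the product is a four-membered ring made of C7, C1, C9 and C2, fused at C9-C2 to the original four-membered ring with its two methylenes. C1 is now a ketone carbon bonded to C7 and C9. C7 bears the ethyl group, one hydrogen and the new bond to C2, while C2 and C9 each still bear one hydrogen and one methylene. The product is drawn with three stereocentres: C7, C9 and C2.

Gas phase, electronic energies, barriers from the separated molecules; the geometries come from B3LYP-D3(BJ)/def2-SVP.

From B3LYP-D3(BJ)/def2-SVP to B3LYP-D3(BJ)/def2-TZVP this step's barrier goes from 19.8 kcal/mol to 22.6 kcal/mol: by +2.8 kcal/mol.

Its class, 87 steps computed alike, has a median of +2.9 kcal/mol for that change, with eight of ten from +2.0 kcal/mol to +4.0 kcal/mol: this step lies inside that span.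

Add the class's median to a barrier at B3LYP-D3(BJ)/def2-SVP: in eight of ten or more of these steps the sum lay within 1.1 kcal/mol of the barrier at B3LYP-D3(BJ)/def2-TZVP; on a next step of the class allow for as much.

On this step itself 19.8 kcal/mol with the median added gives 22.7 kcal/mol, 0.1 kcal/mol from the 22.6 kcal/mol at B3LYP-D3(BJ)/def2-TZVP: within that allowance; with nothing added the two barriers lie 2.8 kcal/mol apart; this step is one of the 87 steps counted.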